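`C/[N:4]=[N+:3](\C)[N-:5]C(=O)C(F)F.C[C:2]#[CH:7]>>C[N:4]1[N:3](C)[N:5](C(=O)C(F)F)[C:2](C)=[CH:7]1`

`C/[N:4]=[N+:3](\C)[N-:5]C(=O)C(F)F.FC(F)[C:2]#[CH:7]>>C[N:4]1[N:3](C)[N:5](C(=O)C(F)F)[C:2](C(F)F)=[CH:7]1`

The two reactions shown share their class: either one, taken from left to right as drawn, is a 1,3-dipolar cycloaddition of an azimine to an alkyne.

The methyl member and the difluoromethyl member start from the same azimine, `C/[N:4]=[N+:3](\C)[N-:5]C(=O)C(F)F`, a chain of three nitrogen atoms with a double bond N4-N3, a positive formal charge on N3 and a negative formal charge on N5. N4 and N3 each carry a methyl group, and N5 carries the acyl group. Beside the azimine, each left-hand side holds an alkyne whose triple bond joins C2 and C7, with hydrogen on C7: `C[C:2]#[CH:7]` in the methyl member and `FC(F)[C:2]#[CH:7]` in the difluoromethyl member. Each right-hand side is a single molecule: `C[N:4]1[N:3](C)[N:5](C(=O)C(F)F)[C:2](C)=[CH:7]1` for the methyl member and `C[N:4]1[N:3](C)[N:5](C(=O)C(F)F)[C:2](C(F)F)=[CH:7]1` for the difluoromethyl member. Two bonds form in both members, N4-C7 and N5-C2, and they close a five-membered ring of N4, N3, N5, C2 and C7. No bond of the left-hand side is gone. N4-N3 drops to a single bond. C7-C2, triple on the left-hand side, is double on the right-hand side, where N3 and N5 carry no formal charge. The one group that is changed is the substituent on C2: a methyl group in the methyl member, a difluoromethyl group in the difluoromethyl member. On the left-hand side this group sits directly on the alkyne carbon C2. On the right-hand side it sits on the same atom, now a ring carbon bonded to N5 and to C7.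

Which member has the lower, that is the more negative, reaction energy is said only for differences above 1.0 kcal/mol; the level B3LYP-D3(BJ)/def2-SVP and electronic energy are common to the four reaction energies; both reaction energies are defined alike: the difference between the separate, relaxed molecules of the two sides, with the left-hand side subtracted; the same structures, those optimised in the gas phase, are used in both media.

In the gas phase the reaction energy of the methyl member is -65.4 kcal/mol and that of the difluoromethyl member -70.8 kcal/mol: the difluoromethyl member is lower in reaction energy by 5.4 kcal/mol.

Taken in a conductor-like polarizable continuum model of toluene, the reaction energy is -60.1 kcal/mol in the methyl member's case and -65.5 kcal/mol in the difluoromethyl member's: the difluoromethyl member is lower in reaction energy by 5.4 kcal/mol.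

Subtracting the methyl member's reaction energy from the difluoromethyl member's gives the energy of a formal exchange: the difluoromethyl member's reaction forwards, the methyl member's backwards.

The methyl member's reaction energy shifts by +5.3 kcal/mol between the gas phase and the conductor-like model of toluene; the difluoromethyl member's shifts by +5.3 kcal/mol; the difference is -5.4 kcal/mol both times: unchanged to the tenth.

The count for this class covers 570 pairs built from 377 reactions: a pair's difference changes by a median of 0.8 kcal/mol, against 3.7 kcal/mol for a reaction energy alone, both as sizes; in eight pairs out of ten the change is 1.7 kcal/mol or less; ranking is possible in the gas phase for 447 pairs: in the conductor-like model of toluene the ranking comes out the same in 423, opposite in none, too close to call in 24; this pair is part of that count.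

For a pair of the class that was not counted, estimate the difference in the conductor-like model of toluene by the one in the gas phase; eight times out of ten the two lie within 1.7 kcal/mol; in 423 of the 447 ranked pairs the lower member stays the same; one reaction energy alone shifts by 3.7 kcal/mol in the median, at least double the 0.8 kcal/mol of a difference; what is measured is the change of medium, not the error of the continuum model.

The rule holds exactly here: the difference is the same to the tenth at both settings; the difluoromethyl member stays the lower member, in the gas phase and in the conductor-like model of toluene.

How often such an estimate holds was counted on some computed cases of the class; for further cases it may hold less often.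

With the geometries unchanged, a better level, ωB97M-V/def2-TZVP, gives gas-phase reaction energies of -62.0 kcal/mol for the methyl member and -66.7 kcal/mol for the difluoromethyl member.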